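`C/[N+:6]([CH2-:3])=[CH:5]/C#N.C[Se][CH:2]=[CH2:7]`

A cyano group sits on C5 and a methyl group on N6 of the one molecule, and a methylselanyl group sits on C2 of the other: `C/[N+:6]([CH2-:3])=[CH:5]/C#N.C[Se][CH:2]=[CH2:7]>>C[Se][C@H:2]1[CH2:3][N:6](C)[C@@H:5](C#N)[CH2:7]1`. The step drawn here, read from left to right, is a 1,3-dipolar cycloaddition of an azomethine ylide to an alkene.

What does each molecule bring to the step? The ylide `C/[N+:6]([CH2-:3])=[CH:5]/C#N` brings a chain of three reacting atoms: C3, N6 and C5. C3 is a methylene carbon with two hydrogens and the formal negative charge. N6 carries the formal positive charge and its methyl group, and it is doubly bonded to C5. C5 holds one hydrogen and the cyano group. The alkene `C[Se][CH:2]=[CH2:7]` brings two reacting atoms. C2 holds one hydrogen and the selenium of the methylselanyl group, and C7 is a methylene end with two hydrogens.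

Which atoms become joined? The methylene end C7 of the alkene meets the cyano-bearing C5 of the ylide, and the new bond C5-C7 forms. The selenium-bearing C2 meets the methylene carbon C3, and the new bond C3-C2 forms. Between the two alkene carbons, C7-C2 drops to a single bond.

What is new in the product `C[Se][C@@H:2]1[CH2:7][C@H:5](C#N)[N:6](C)[CH2:3]1`? It has a five-membered ring of C2, C3, N6, C5 and C7, with nitrogen as its one heteroatom. Both formal charges are gone, and N6 is a neutral ring nitrogen with three single bonds, one of them to its methyl group. C5 bears the cyano group and C2 the methylselanyl group, each now as a ring carbon with one hydrogen. C3 and C7 are ring methylene groups, and C7 is the one ring atom between C2 and C5.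

Both barriers are electronic energies in the gas phase, counted from the complex of the two partners, on geometries from B3LYP-D3(BJ)/def2-SVP. The transition state computed for this step is the exo one. Counted from the separated molecules this step's barrier at B3LYP-D3(BJ)/def2-SVP is negative, -0.5 kcal/mol: the two first bind to a complex 8.9 kcal/mol below them, and the saddle point still lies below where they started; so the barriers here count from that complex. Keep basis-set superposition in mind: with a double-zeta basis, partners that sit close use each other's basis functions, so the complex and the saddle point both come out a few kcal/mol too low relative to the separated molecules.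

At B3LYP-D3(BJ)/def2-SVP this step's barrier is 8.4 kcal/mol, at B3LYP-D3(BJ)/def2-TZVP 10.1 kcal/mol: a move by +1.7 kcal/mol. Eight of ten of the 308 steps of its class computed alike show a move between +0.8 kcal/mol and +1.9 kcal/mol, with a median of +1.4 kcal/mol: this step lies inside that span. The barrier at B3LYP-D3(BJ)/def2-SVP with the class's median added came within 0.6 kcal/mol of the barrier at B3LYP-D3(BJ)/def2-TZVP in eight of ten or more of these steps: allow for as much on a next step of the class. On this step itself 8.4 kcal/mol with the median added gives 9.8 kcal/mol, 0.3 kcal/mol from the 10.1 kcal/mol at B3LYP-D3(BJ)/def2-TZVP: within that allowance; without the median added the miss is 1.7 kcal/mol; this step is one of the 308 steps counted.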